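`C/[CH:9]=[CH:6]/[CH:2]=[N:7]\O`

In this case the reacting carbon C9 carries a methyl group, the reacting nitrogen N7 carries a hydroxyl group, and C6 and C2 between them bear only hydrogen. The open chain runs C9, C6, C2, N7, with double bonds between C9 and C6 and between C2 and N7. The step as drawn is `C/[CH:9]=[CH:6]/[CH:2]=[N:7]\O>>C[C@H:9]1[N:7](O)[CH:2]=[CH:6]1`. C9-N7 is the new bond and joins the two ends of the chain. C6-C9 drops to a single bond, C2-C6 rises to a double bond, and C2-N7 drops to a single bond. The product holds a four-membered ring, with a hydroxyl group on its nitrogen and a methyl group on the neighbouring carbon.

From these structures one would expect a concerted electrocyclic ring closure through a single transition state. The forecaster reasoned that no intermediate would interrupt the path, so the path should run in one stage. The forecaster argued that the closure should be strongly uphill, since two conjugated double bonds and an open chain would be traded for one isolated alkene and a small ring. It reasoned that the reverse ring opening should itself need a barrier, and that the closure should sit well above the reactant. The forecaster concluded that the forward barrier should be high. The forecaster inferred that so uphill a step should have a transition state resembling the product, and that this transition state should lie late.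

The calculation allows the path to be followed from the reactant end. Barriers are counted from the minimum at the reactant end of the path; unless something else is named they are given in electronic energy, in the gas phase, at B3LYP-D3(BJ)/def2-SVP. The bond orders are of Wiberg's kind, in the IAO basis. Positions on the path are quoted within the stretch in which the bonds change, a stretch that is only part of the whole path.

The atoms to look at are C9 and N7. At 25% of the stretch of the path in which the bonds change the electronic energy at B3LYP-D3(BJ)/def2-SVP in the gas phase is 56.0 kcal/mol above the minimum at the reactant end of the path, with C9-N7 at 2.34 Å (bond order 0.28).

Where does the transition state lie? The transition state lies at 48% of the stretch of the path in which the bonds change. The blind forecast that the transition state would be late does not hold: judged by how far the bond change has come at the transition state, 55% (under 40% early, over 60% late), the transition state is central; the per cent of the stretch says where it lies on the way, which is another measure.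

How high is the climb? The calculation assigns the step a barrier in electronic energy above the minimum at the reactant end of the path at ωB97M-V/def2-TZVP//B3LYP-D3(BJ)/def2-SVP in the gas phase that comes to 64.0 kcal/mol. Beside it stands a barrier in electronic energy above the minimum at the reactant end of the path at B3LYP-D3(BJ)/def2-SVP in the gas phase that comes to 63.1 kcal/mol. The blind forecast of 42.0 kcal/mol for the barrier in electronic energy above the minimum at the reactant end of the path at B3LYP-D3(BJ)/def2-SVP in the gas phase came out 21.1 kcal/mol too low. As for the form of the path, the blind forecast that the path would run in one stage holds: the path runs in one stage.

Beyond the saddle point, C9 and N7 remain the atoms to read. At 95% of the stretch of the path in which the bonds change the electronic energy at B3LYP-D3(BJ)/def2-SVP in the gas phase is 42.0 kcal/mol above the minimum at the reactant end of the path, with C9-N7 at 1.77 Å (bond order 0.87). The point at 95% of that stretch is not the path's end: its energy stands 18.1 kcal/mol above the minimum at the product end of the path. The whole step carries a reaction energy in electronic energy between the minima at the two ends of the path at B3LYP-D3(BJ)/def2-SVP in the gas phase that comes to 23.9 kcal/mol.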